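Take nothing on trust, and start with what is drawn. At the reactant end of the path stand two molecules, `[CH:6]#[N+:4][S-:8]` and `C=CC(=O)[CH:1]=[CH2:7]`, and the step as drawn is `[CH:6]#[N+:4][S-:8].C=CC(=O)[CH:1]=[CH2:7]>>C=CC(=O)[C@@H:1]1[S:8][N:4]=[CH:6][CH2:7]1`. As drawn, from left to right, this step is a 1,3-dipolar cycloaddition of a nitrile sulfide to an alkene.

Check the sulfur-bearing molecule atom by atom. C6 carries one hydrogen and a triple bond to N4. N4 bears a formal positive charge and a single bond to S8, and S8 bears a formal negative charge. The chain is three heavy atoms long, with C6 at one end and S8 at the other. Now the second molecule. A carbonyl group joins two carbon-carbon double bonds. C1 is bonded to the carbonyl carbon and carries a double bond to C7, a terminal methylene carbon. The other double bond carries no label, and nothing drawn happens to it; the carbonyl oxygen likewise keeps its bond as drawn.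

Compare the two sides of the arrow. Two bonds form, C6-C7 and S8-C1. C7-C1 drops to a single bond. C6-N4 is drawn triple on the left and double on the right. The product `C=CC(=O)[C@H]1CC=NS1` holds a five-membered ring of three carbons, one nitrogen and one sulfur.

For what comes, energies are given in electronic energy at B3LYP-D3(BJ)/def2-SVP in the gas phase, unless something else is named, and a barrier is counted from the complex of the two partners. Likewise, the bond orders are of Wiberg's kind, in the IAO basis.

Look at the two pairs of atoms that the new bonds must join. How far apart are C6 and C7, and S8 and C1? 3% into the stretch of the path in which the bonds change, the electronic energy at B3LYP-D3(BJ)/def2-SVP in the gas phase stands at 3.5 kcal/mol above the complex of the two partners; C6-C7 is 2.66 Å long (bond order 0.07), S8-C1 is 3.08 Å long (0.05).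

Where on the path does the transition state lie? The transition state comes at 25% of the stretch of the path in which the bonds change. Judged by how far the bond changes have come, the transition state is early.

How high does it stand? The calculation gives a barrier of 6.1 kcal/mol in electronic energy above the complex of the two partners at B3LYP-D3(BJ)/def2-SVP in the gas phase. Beside it stands a barrier of 9.7 kcal/mol in electronic energy above the complex of the two partners at ωB97M-V/def2-TZVP//B3LYP-D3(BJ)/def2-SVP in the gas phase. Along the path the bonds change in one stage.

Return to the same two labelled bonds. How long are C6-C7 and S8-C1 further down the path? 51% into the stretch of the path in which the bonds change, the electronic energy at B3LYP-D3(BJ)/def2-SVP in the gas phase stands at 5.2 kcal/mol below the complex of the two partners; C6-C7 is 1.76 Å long (bond order 0.76), S8-C1 is 2.75 Å long (0.44).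

The point at 51% of that stretch is not the path's end: its energy stands 34.8 kcal/mol above the minimum at the product end of the path. The step closes with a reaction energy of -40.0 kcal/mol in electronic energy between the minima at the two ends of the path at B3LYP-D3(BJ)/def2-SVP in the gas phase. For steps much like this one the more reliable ωB97M-V/def2-TZVP puts the reaction energy about 8 kcal/mol lower than B3LYP-D3(BJ)/def2-SVP does, which would make it about -48 kcal/mol for this step.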